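`[F:2][C:5][F:1].C[C:9]#[CH:7]`

Which bonds have to be made and which broken between C5, C7 and C9 in `[F:2][C:5][F:1].C[C:9]#[CH:7]>>C[C:9]1=[CH:7][C@:5]1([F:2])[F:1]`?

The step drawn here, read from left to right, is an addition of a singlet carbene to an alkyne (a cyclopropene forms).

Two bonds form, C5-C7 and C5-C9, and both start from the same carbon. The drawing has none that breaks.

Which molecules stand on each side? On the left are two separate molecules: difluorocarbene, whose carbon C5 carries F1 and F2 and has no other neighbour, and propyne. On the right is one molecule, a difluorocyclopropene with a methyl group, built on a three-membered ring of carbon atoms.

What sits at the reacting atoms? C7 bears one hydrogen and C9 bears the methyl group. On the product side C5 has four neighbours: F1, F2, C7 and C9.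

What does the drawing make of the link between C7 and C9? C7-C9 is triple on the left and double on the right.

Both levels are run on one set of geometries, from B3LYP-D3(BJ)/def2-SVP; the energies are electronic, in the gas phase; a reaction energy is the difference between the separate, relaxed molecules of the two sides. This step's reaction energy is -53.4 kcal/mol at B3LYP/def2-SVP and -55.9 kcal/mol at B3LYP-D3(BJ)/def2-SVP: the reaction energy shifts by -2.5 kcal/mol. Among the 239 steps counted for this class, shifts run from -7.8 kcal/mol to -3.3 kcal/mol in eight cases of ten, with a median of -4.7 kcal/mol; among those counted, this step lies over that span. On a further step of the class, its reaction energy at B3LYP/def2-SVP less 4.7 kcal/mol stands for the one at B3LYP-D3(BJ)/def2-SVP, allowing 3.1 kcal/mol, that span's farthest reach from its median; what the margin covers is the shift's spread among the counted steps, not the error of either level. This step by the rule: -53.4 kcal/mol less 4.7 kcal/mol comes to -58.1 kcal/mol; the calculation at B3LYP-D3(BJ)/def2-SVP has -55.9 kcal/mol, a gap of 2.2 kcal/mol, inside the margin; a step beyond the span's end nearer the median can still lie inside the margin, which is the span's longer side. On the same geometries the more reliable ωB97M-V/def2-TZVP gives this step a reaction energy of -49.7 kcal/mol.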